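`[H]/N=[C:6](/[CH:7]=[CH:9]\N)[C:2](C)(C)[CH3:3]`

How far, and which way, is the barrier of a step like this one corrected, and what margin do I keep on the next one?

Start with the ring of atoms in which the bonds change: at the saddle point the reacting atoms C2, C3, H3, C9, C7 and C6 form a ring of six. The reaction as drawn is `[H]/N=[C:6](/[CH:7]=[CH:9]\N)[C:2](C)(C)[CH3:3]>>C[C:2](C)=[CH2:3].N=[C:6]=[CH:7][CH2:9]N`. What changes in this step is this: a carbon-hydrogen bond forms, a carbon-carbon bond breaks, a carbon-hydrogen bond breaks, two carbon-carbon single bonds become double bonds and a carbon-carbon double bond becomes a single bond; the class of this step holds steps that start from one molecule, taken from two public data sets and computed anew, that share one pattern of such changes with it. The class takes in which changing bonds share an atom and leaves out all else in a structure; in size the members go up to 10 non-hydrogen atoms.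

Let us take the drawing slowly. The reactant is one open-chain imine, and its nitrogen bears one hydrogen. The imine carbon C6 carries two groups. One is a tert-butyl group, attached through C2, which bears the methyl carbon C3 and two other methyl groups; H3 is one of the hydrogens on C3. The other is a two-carbon arm, C7 joined to C9 by a double bond, with an amino group on C9.

On the tert-butyl side, C3-H3 breaks, C2-C6 breaks and C2-C3 rises to a double bond. On the arm, C9-H3 forms, C6-C7 rises to a double bond and C7-C9 drops to a single bond.

One molecule has become two. Isobutene has its new double bond between C2 and C3. The other product is a ketenimine: C6 now bears double bonds to nitrogen and to C7, and C9 bears the former H3 beside its amino group.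

One level throughout, B3LYP-D3(BJ)/def2-SVP, gas phase, geometries and harmonic frequencies included; in this class one molecule passes through the saddle point; each barrier is taken from the minimum at the reactant end of the path. No vibration is ever at rest; what all of them keep at absolute zero is the zero-point energy, and its change enters the barrier. With zero-point energy the barrier of this step reads 59.5 kcal/mol, in electronic energy 65.7 kcal/mol: they differ by the correction, -6.2 kcal/mol. 41 of this class's steps give a median correction of -4.3 kcal/mol; their middle four fifths span -5.2 kcal/mol to -3.6 kcal/mol; the step told here lies under that range. An estimate for a further step of the class: its electronic barrier with 4.3 kcal/mol taken off, give or take 0.9 kcal/mol; at least four counted steps in five bear that out. Tried on this step: 65.7 kcal/mol with 4.3 kcal/mol taken off comes to 61.4 kcal/mol; the calculation gives 59.5 kcal/mol: 1.9 kcal/mol off, outside the margin.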